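`C[C:9](C)=[O+:3][O-:2].CCC(CC)[SH:1]`

Two methyl groups sit on C9 of the carbonyl oxide `C[C:9](C)=[O+:3][O-:2]`, and the carbon next to S1 of the thiol `CCC(CC)[SH:1]` bears two ethyl groups. The step as drawn runs `C[C:9](C)=[O+:3][O-:2].CCC(CC)[SH:1]>>CCC(CC)[S:1][C:9](C)(C)[O:3][OH:2]`. The step drawn here, read from left to right, is an addition of the S-H bond of a single thiol molecule across a carbonyl oxide, computed in the gas phase.

On the left stand two separate molecules. In the carbonyl oxide, C9 is double-bonded to O3, O3 carries the formal plus charge, and the end oxygen O2 carries the formal minus charge. C9 has no hydrogen on it. The thiol holds its reacting hydrogen, H1, on S1. On the right stands a single neutral molecule, the hydroperoxide `CCC(CC)[S:1][C:9](C)(C)[O:3][OH:2]`. Two bonds are new there. C9-S1 forms and ties the sulfur of the thiol to the carbon of the carbonyl oxide. O2-H1 forms and puts the hydrogen on the end oxygen, which gives the hydroperoxy group. One bond is gone: S1-H1 breaks. C9-O3 drops to a single bond, and the formal charges on O3 and O2 are gone with it. On the product side S1 is the sulfur of a sulfide, with a carbon group on each side, and C9 bears sulfur and oxygen on the same carbon.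

Everything here is at B3LYP-D3(BJ)/def2-SVP in the gas phase, the geometries and harmonic frequencies too; in this class two molecules become one; both reaction energies are differences between the separate, relaxed molecules of the two sides, product side less reactant side; for the free energies every species is an ideal gas at 1 atm and 298.15 K; the entropy term is minus the temperature times the change of entropy, product side less reactant side, a plus sign for entropy lost. The correction of this step is +17.8 kcal/mol: its reaction energy is -40.4 kcal/mol in electronic energy and -22.6 kcal/mol in free energy. +13.8 kcal/mol is the entropy term by itself: two freely moving molecules have become one, which trades translation and rotation for vibration; the rest of the correction, +4.0 kcal/mol, is zero-point energy and thermal enthalpy. Over all 30,148 computed steps in which two molecules become one, whatever their class, none larger than 28 non-hydrogen atoms, the middle one of the corrections is +18.1 kcal/mol; four in five stay between +16.0 kcal/mol and +19.8 kcal/mol; a step of an unknown class can go by the rule by the count of molecules: add 18.1 kcal/mol to its electronic reaction energy, with a margin of 2.1 kcal/mol. The margin is too narrow for some kinds of joining, though, whose correction is only about 15 kcal/mol. Within the class, over 92 counted steps, the correction has its median at +17.8 kcal/mol; +17.0 kcal/mol to +19.1 kcal/mol holds four of five; this step's own correction lies inside that range. The reaction energy in free energy of a further step of this class is estimated as its electronic reaction energy plus 17.8 kcal/mol, the margin being 1.3 kcal/mol, that range's farthest reach from its median, which covers at least four in five of the counted steps; the margins told here describe the correction's spread, not the reaction energy's accuracy. Here the rule by the count of molecules yields -22.3 kcal/mol and the calculation -22.6 kcal/mol: a gap of 0.3 kcal/mol, inside that rule's margin of 2.1 kcal/mol. With the class's median, -40.4 kcal/mol plus 17.8 kcal/mol, the estimate for this step, -22.6 kcal/mol, meets the computed value to the tenth; here the class's rule comes nearer.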